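`[C@H]1(C[C@@H:9](CCCCc2ccccc2)O)OC(=O)C=CC1.c12C(=O)[N:2]([O:3])C(c1cccc2)=O`

How high is the barrier of this step, and how long are the two bonds to H9 at its transition state?

Let us begin with the drawn structures: `[C@H]1(C[C@@H:9](CCCCc2ccccc2)O)OC(=O)C=CC1.c12C(=O)[N:2]([O:3])C(c1cccc2)=O>>C1(=O)C=CC[C@H](O1)C[C:9](O)CCCCc1ccccc1.O=C1[N:2]([OH:3])C(c2ccccc21)=O`. On the left stands the substrate, a six-membered lactone ring with a carbon-carbon double bond next to its carbonyl group. A methylene group links that ring to C9, which bears a hydroxyl group, H9 and a chain of four methylene groups ending in a phenyl ring. Its partner is the phthalimide oxyl, with O3 on N2. On the right the former H9 is bonded to O3, so C9-H9 breaks and H9-O3 forms.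

In kind, the step is a hydrogen atom transfer to the phthalimide N-oxyl radical.

Before any number, let us see what a forecast from the structures alone looks like. The forecaster was given the drawings, the changing bonds, the method and what was asked, but no number. The forecaster reasoned that the lone pair of the hydroxyl oxygen on C9 should stabilise the developing radical and weaken the carbon-hydrogen bond. It reasoned that the oxygen-hydrogen bond of the hydroxy imide would be somewhat weaker than that activated bond, so the step should be endothermic. The forecaster expected a nearly symmetric but slightly late transition state, with H9 a little closer to O3 than to C9.

The forecaster judged the barrier from an intrinsic value it assumed for this radical on the electronic surface. Some contact between the partners should be lost at the transition state, which should add a little. Loss of the stretching zero-point energy should lower the free energy barrier, while the entropy change should add a small amount.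

For the calculation itself, energies are gas-phase free energy (low modes treated after Grimme, at 298 K and 1 atm), counted from the partners' complex. Behind coordinates and energies stands the neural network potential OrbMol v2. The potential was built to copy ωB97M-V/def2-TZVPD. A small network taught on similar steps at the potential's target DFT level corrected the electronic energies.

Across the drawn step there is a 9.3 kcal/mol reaction energy, between the path's two minima, with the products still together as one complex. For the climb to the transition state the calculation returns an activation barrier of 15.7 kcal/mol, and the blind forecast of 13.0 kcal/mol for the barrier proved 2.7 kcal/mol too low. The start is one located arrangement of the partners, in one conformer, which need not be the lowest.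

Now the geometry, picture by picture. In the radical partner the calculation places an N2-O3 distance of 1.25 Å at the path's start, an N2-O3 distance of 1.32 Å at the saddle point and an N2-O3 distance of 1.36 Å at the end of the path.

On the carbon side the optimised structures have C9-H9 of length 1.09 Å in the path's first minimum and a C9-H9 distance of 1.29 Å in the transition structure. The forecast of 1.30 Å for C9-H9 ended up 0.01 Å too long.

On the oxygen side the corresponding structures have H9-O3 measuring 0.99 Å at the product end of the path and an H9-O3 distance of 1.28 Å in the transition state. The guess of 1.22 Å for H9-O3 was 0.06 Å too short. The correction enters the electronic energy only, and the thermal terms are the potential's own.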